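`CN(C)C(=O)[CH:9]=[N+:2]=[N-:7].C[C:1]#[C:5]C(F)F`

What does exchanging the methyl group on C9 of a diazo partner for a dimethylcarbamoyl group do to its ring closure with an alkyne, and what differs at the transition state?

The single change sits on C9, which carries a methyl group in the methyl member and a dimethylcarbamoyl group, bound through its carbonyl carbon, in the dimethylcarbamoyl member. The dimethylcarbamoyl member runs as `CN(C)C(=O)[CH:9]=[N+:2]=[N-:7].C[C:1]#[C:5]C(F)F>>CN(C)C(=O)[C@@H:9]1[N:2]=[N:7][C:5](C(F)F)=[C:1]1C`, and the methyl member as `C[CH:9]=[N+:2]=[N-:7].C[C:1]#[C:5]C(F)F>>C[C@H:9]1[N:2]=[N:7][C:5](C(F)F)=[C:1]1C`. The alkyne is `C[C:1]#[C:5]C(F)F` in both: C1 bears a methyl group and C5 a difluoromethyl group. Two bonds form, C9-C1 and N7-C5, and the ring that closes holds five atoms: C9, N2, N7, C5 and C1. The varied group stands directly on C9, an atom that forms a new bond. What does this group do to the barrier? What happens to the bond on its own atom, and to the bond at the other end of the chain of C9, N2 and N7? Where does each member end?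

For the energies, what follows is electronic energy at ωB97M-V/def2-TZVP on geometries from B3LYP-D3(BJ)/def2-SVP in the gas phase, with each barrier counted from the complex of the two partners, wherever nothing else is named. In the calculation, from the methyl member to the dimethylcarbamoyl member the barrier in electronic energy above the complex of the two partners at ωB97M-V/def2-TZVP//B3LYP-D3(BJ)/def2-SVP in the gas phase goes up by 7.6 kcal/mol, from 17.0 kcal/mol to 24.6 kcal/mol.

Now to the transition state of each member, where the reacting atoms form a ring of five atoms; in the dimethylcarbamoyl member the shape is s-trans, the oxygen of the carbonyl group on C9 lying on the side of its bond to C9 away from the double bond C9-N2. The bond on the changed atom comes up next. How long is C9-C1 in each member? C9-C1 at the transition state of the methyl member, 2.28 Å, is longer than that bond at the transition state of the dimethylcarbamoyl member, 2.24 Å. The second new bond joins N7 to C5, two atoms along from C9. What distance does it have? N7-C5 at the transition state of the dimethylcarbamoyl member, 2.27 Å, is shorter than that bond at the transition state of the methyl member, 2.33 Å.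

As for bond orders, the bond orders are of Wiberg's kind, in the IAO basis, at B3LYP-D3(BJ)/def2-SVP. What share of its change has each forming bond made at this point? The two members are about the same in the share of its change in bond order that C9-C1 has made and the share of its change in bond order that N7-C5 has made, all at the transition state. Along the path, the transition state is early in both members.

Where does each step end? The reaction energy in electronic energy between the minima at the two ends of the path at ωB97M-V/def2-TZVP//B3LYP-D3(BJ)/def2-SVP in the gas phase for the dimethylcarbamoyl member, -46.3 kcal/mol, is higher than that for the methyl member, -56.8 kcal/mol.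

Does the N7-C5 distance at the transition state go along with the barrier in this pair?

In this pair the lower barrier in electronic energy above the complex of the two partners at ωB97M-V/def2-TZVP//B3LYP-D3(BJ)/def2-SVP in the gas phase goes with the longer N7-C5 distance at the transition state.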